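Two bonds have to be made in `CS(=O)(=O)[N:4]=[N+:8]=[N-:5].COC[CH:2]=[C:3](C)C>>COC[C@@H:2]1[N:4](S(C)(=O)=O)[N:8]=[N:5][C:3]1(C)C`: N4-C2 and N5-C3. On the left stand two molecules, the azide `CS(=O)(=O)N=[N+]=[N-]` and the alkene `COCC=C(C)C`; on the right stands one, `COC[C@@H]1N(S(C)(=O)=O)N=NC1(C)C`. As drawn, from left to right, this step is a 1,3-dipolar cycloaddition of an azide to an alkene.

Take the azide, methanesulfonyl azide. Its three nitrogens run in a chain, N4, N8, N5, with N4 bonded to the sulfur of the methanesulfonyl group, the plus charge drawn on N8 and the minus charge drawn on N5. The two ends of that chain are the atoms that take up new bonds: N4 goes to C2 and N5 goes to C3. N8, the middle atom, gets no new partner.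

Now the alkene. C2 and C3 are its two double-bonded carbons. C2 carries one hydrogen and a methoxymethyl group, so an ether oxygen stands one carbon away from this reacting atom. C3 carries two methyl groups and no hydrogen.

Nothing breaks outright: no atom leaves, and every atom of both molecules ends up in the product. C2-C3 drops to a single bond, and N4-N8 drops to a single bond. Between N8 and N5 the drawing has a double bond on both sides of the arrow.

The product's ring runs through N4, N8, N5, C3 and C2. The methanesulfonyl group stays on N4, which is now a ring nitrogen bonded to sulfur, N8 and C2. C2 is a stereocentre drawn with one configuration, bearing its hydrogen, the methoxymethyl group, N4 and C3. C3 is a quaternary carbon bearing the two methyl groups, N5 and C2. The nitrogen with the sulfonyl group thus ends up on the carbon with the methoxymethyl group, and the end nitrogen that was drawn with the minus charge ends up on the carbon with the two methyl groups.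

How far have N4-C2 and N5-C3 come at the saddle point, where the reacting atoms form a ring of five atoms?

How far a bond has come means the share that it has made of its change in Wiberg bond order between the path's two ends; energies are electronic, at B3LYP-D3(BJ)/def2-SVP, in the gas phase, counted from the complex of the two partners. The barrier comes to 20.1 kcal/mol, the reaction energy to -17.6 kcal/mol. The saddle point has N4-C2 at 2.22 Å (bond order 0.29) and N5-C3 at 2.08 Å (bond order 0.38). The 434 steps of its class, computed alike, have a median of 35% for how far the two forming bonds have come at the saddle point, and eight of ten lie between 26% and 39%; here it is 35% on the mean: this step lies inside that span. Up to a reaction energy of -21.0 kcal/mol, their median, these steps make up the more downhill half, with saddle points at a median of 34%; the other half at 37%: in this class the bonds have come less far at the saddle points of the more downhill steps; this step is of the less downhill half. Three classes computed alike, in the order of their median reaction energies, each with that median and with the median of how far the bonds have come at its saddle points: 223 steps of the kind a 1,3-dipolar cycloaddition of a nitrone to an alkyne: -43.3 kcal/mol, 31%; this step's own class, 434 steps: -21.0 kcal/mol, 35%; 44 steps of the kind a loss of carbon dioxide from a 1,3,4-oxathiazol-2-one to a nitrile sulfide: +8.6 kcal/mol, 62%. A next step of this step's class has 9 points to allow for around the class's median: eight of ten or more of its steps keep within that; less far the more downhill that next step is.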